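Study note on one step, forecast against calculation. The forecaster could see the structures, the bonds that change, the level and the medium. It could see no number from the calculation: no energy, no length, no bond order.

The step as drawn, for my own later reference: `FC(F)(F)[C:7]1=[C:8](c2ccccc2)[O:1][C:6](=[O:2])[C:9]1=[O:10]>>[O+:2]#[C-:6].FC(F)(F)[C:7]([C:8](c1ccccc1)=[O:1])=[C:9]=[O:10]`.

As drawn, from left to right, this step is a loss of carbon monoxide from a furan-2,3-dione to an alpha-oxoketene.

Reading the left side: the ring has five atoms, O1, C6, C9, C7 and C8. C6 carries O2 as a carbonyl oxygen, and C9 carries O10 in the same way. The two carbonyl carbons are bonded to each other. C7 bears the trifluoromethyl group, C8 bears the phenyl group, and a double bond joins C7 and C8.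

Reading the right side: two bonds break, O1-C6 and C6-C9, and C6 leaves with O2 as carbon monoxide. What remains is an open chain. O1-C8 rises to a double bond, C7-C8 drops to a single bond, C9-C7 rises to a double bond, and in the carbon monoxide C6-O2 rises to a triple bond. C8 ends up as a ketone carbon holding the phenyl group and O1. C9 ends up as the ketene carbon between C7 and O10, and C7 keeps the trifluoromethyl group.

Three things were open to a guess: the height of the barrier, the lengths of the two breaking bonds at the transition state, and the look of that transition state. The forecaster reasoned that this step should need heating but no forcing conditions, and it inferred a barrier height from that. The forecaster judged the bond between the two carbonyl carbons to be weak from the outset, and it expected that bond to be stretched to a greater length than O1-C6 at the transition state. The forecaster thought the ester character of O1-C6 should keep that bond from stretching as far. The forecaster argued that both bonds would have to stretch before the new pi bonds were complete, and it concluded that the transition state should be central.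

Now the calculation, energies before geometry, beginning with the convention: the level is M06-2X/def2-TZVP//B3LYP-D3(BJ)/def2-SVP in the gas phase and the energies are given in electronic energy, unless something else is named; a barrier is counted from the minimum at the reactant end of the path. For the balance of the whole step, the calculation has a reaction energy of 14.4 kcal/mol in electronic energy between the minima at the two ends of the path at M06-2X/def2-TZVP//B3LYP-D3(BJ)/def2-SVP in the gas phase. The climb comes with a barrier in electronic energy above the minimum at the reactant end of the path at M06-2X/def2-TZVP//B3LYP-D3(BJ)/def2-SVP in the gas phase that comes to 31.0 kcal/mol. The blind forecast of 31.0 kcal/mol for the barrier in electronic energy above the minimum at the reactant end of the path at M06-2X/def2-TZVP//B3LYP-D3(BJ)/def2-SVP in the gas phase came out exactly right, which counts as a hit.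

Next the saddle point itself, which has a single imaginary frequency of 185i cm-1. O1-C6 makes up 36% of the stretching of the two breaking bonds in the imaginary mode, and C6-C9 makes up 64% of the stretching of the two breaking bonds in the imaginary mode.

Now the ring bond to oxygen. The path starts with O1-C6 measuring 1.39 Å at the reactant end of the path and arrives at O1-C6 measuring 2.14 Å at the transition state. The forecast of 1.88 Å for O1-C6 came out 0.26 Å too short.

The carbon-carbon partner shows C6-C9 measuring 1.55 Å at the reactant end of the path, then C6-C9 measuring 2.15 Å at the transition state. For this distance, the forecast of 2.05 Å for C6-C9 came out 0.10 Å too short, which counts as a hit.

One convention for what comes next: by bond order is meant the Wiberg bond order in the IAO basis, by charge the IAO charge, at B3LYP-D3(BJ)/def2-SVP. The saddle point has O1-C6 with a bond order of 0.20 at the transition state and C6-C9 with a bond order of 0.30. Around them the same point shows O1-C8 with a bond order of 1.63, C9-C7 with a bond order of 1.42 and C7-C8 with a bond order of 1.12. In the two carbonyl groups it has C6-O2 with a bond order of 2.43 and C9-O10 with a bond order of 2.01.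

Charges next, atom by atom, each reactant value beside its transition-state value. The departing carbon has a charge of 0.47 e on C6 at the reactant end of the path and then a charge of 0.25 e on C6 at the transition state. The ring oxygen has a charge of -0.31 e on O1 at the reactant end of the path and then a charge of -0.40 e on O1 at the transition state. The neighbouring carbonyl carbon has a charge of 0.30 e on C9 at the reactant end of the path and then a charge of 0.45 e on C9 at the transition state.

Along the path the bonds change in one stage. As for the sequence, along the path C6-C9 lags behind O1-C6.

How far have the bonds come? O1-C6 has covered 80% of the way to its product bond order at the transition state, and C6-C9 has covered 66% of the way to its product bond order. The two breaking bonds have made 73% of their change in bond order on average. The blind forecast that the transition state would be central does not hold: this is a late transition state.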